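`C[C:6](C)=[S+:8][O-:5].C[C:9]#[C:7]c1cccc(F)c1`

Two methyl groups sit on C6 in `C[C:6](C)=[S+:8][O-:5]`, the carbon drawn with a double bond to S8, and S8 carries O5, with a formal positive charge on sulfur and a formal negative charge on oxygen. The partner `C[C:9]#[C:7]c1cccc(F)c1` has a triple bond between C9 and C7, with a methyl group on C9 and a phenyl ring bearing fluorine on C7. The step as drawn is `C[C:6](C)=[S+:8][O-:5].C[C:9]#[C:7]c1cccc(F)c1>>C[C:6]1(C)[S:8][O:5][C:7](c2cccc(F)c2)=[C:9]1C`. As drawn, from left to right, this step is a 1,3-dipolar cycloaddition of a sulfine (a thiocarbonyl oxide) to an alkyne. Two bonds form, C6-C9 and O5-C7. C6-S8 is drawn double on the left and single on the right, and C9-C7 is drawn triple on the left and double on the right. At the saddle point the reacting atoms form a ring of five atoms.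

The saddle point and the minima on both sides were optimised at B3LYP-D3(BJ)/def2-SVP, and every other level discussed here is a single point on those geometries. How high is the barrier at the level of the geometry, and how far does that number differ at the other levels? What reaction energy does each level assign to the step?

What follows is electronic energy at B3LYP-D3(BJ)/def2-SVP in the gas phase wherever nothing else is named, with each barrier counted from the separated molecules. Consider a change of basis set to start with. Set against B3LYP-D3(BJ)/def2-SVP, B3LYP-D3(BJ)/6-31G(d)//B3LYP-D3(BJ)/def2-SVP moves the barrier, counted from the separated molecules, by 0.5 kcal/mol, which counts as about the same, both in electronic energy in the gas phase. A further basis set with the same density functional is the next case. Set against B3LYP-D3(BJ)/def2-SVP, B3LYP-D3(BJ)/def2-TZVP//B3LYP-D3(BJ)/def2-SVP raises the barrier, counted from the separated molecules, by 7.1 kcal/mol, both in electronic energy in the gas phase. A second density functional enters with two basis sets. Set against B3LYP-D3(BJ)/def2-SVP, ωB97X-D/def2-SVP//B3LYP-D3(BJ)/def2-SVP raises the barrier, counted from the separated molecules, by 5.6 kcal/mol, both in electronic energy in the gas phase. Set against B3LYP-D3(BJ)/def2-SVP, ωB97X-D/6-311+G(d,p)//B3LYP-D3(BJ)/def2-SVP raises the barrier, counted from the separated molecules, by 7.1 kcal/mol, both in electronic energy in the gas phase. A third density functional completes the series. Set against B3LYP-D3(BJ)/def2-SVP, M06-2X/def2-TZVP//B3LYP-D3(BJ)/def2-SVP raises the barrier, counted from the separated molecules, by 11.0 kcal/mol, both in electronic energy in the gas phase.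

Now the barriers themselves, taken in the same sequence. The geometry's own level gives a 16.4 kcal/mol barrier in electronic energy above the separated molecules at B3LYP-D3(BJ)/def2-SVP in the gas phase. The first single point yields a 16.0 kcal/mol barrier in electronic energy above the separated molecules at B3LYP-D3(BJ)/6-31G(d)//B3LYP-D3(BJ)/def2-SVP in the gas phase. The second yields a 23.6 kcal/mol barrier in electronic energy above the separated molecules at B3LYP-D3(BJ)/def2-TZVP//B3LYP-D3(BJ)/def2-SVP in the gas phase. The calculation then arrives at a 22.0 kcal/mol barrier in electronic energy above the separated molecules at ωB97X-D/def2-SVP//B3LYP-D3(BJ)/def2-SVP in the gas phase. Its companion level yields a 23.6 kcal/mol barrier in electronic energy above the separated molecules at ωB97X-D/6-311+G(d,p)//B3LYP-D3(BJ)/def2-SVP in the gas phase. The series closes with a 27.5 kcal/mol barrier in electronic energy above the separated molecules at M06-2X/def2-TZVP//B3LYP-D3(BJ)/def2-SVP in the gas phase.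

The two sides of the drawn equation remain to be compared. The geometry's own level assigns the step a -54.5 kcal/mol reaction energy in electronic energy between the separate, relaxed molecules of the two sides at B3LYP-D3(BJ)/def2-SVP in the gas phase. The first single point assigns a -53.6 kcal/mol reaction energy in electronic energy between the separate, relaxed molecules of the two sides at B3LYP-D3(BJ)/6-31G(d)//B3LYP-D3(BJ)/def2-SVP in the gas phase. The second assigns a -36.4 kcal/mol reaction energy in electronic energy between the separate, relaxed molecules of the two sides at B3LYP-D3(BJ)/def2-TZVP//B3LYP-D3(BJ)/def2-SVP in the gas phase. Next in the sequence stands a -59.4 kcal/mol reaction energy in electronic energy between the separate, relaxed molecules of the two sides at ωB97X-D/def2-SVP//B3LYP-D3(BJ)/def2-SVP in the gas phase. Its companion level assigns a -52.1 kcal/mol reaction energy in electronic energy between the separate, relaxed molecules of the two sides at ωB97X-D/6-311+G(d,p)//B3LYP-D3(BJ)/def2-SVP in the gas phase. The final entry is a -43.3 kcal/mol reaction energy in electronic energy between the separate, relaxed molecules of the two sides at M06-2X/def2-TZVP//B3LYP-D3(BJ)/def2-SVP in the gas phase.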